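`C[C:2]1=[C:7](N)[NH:9][CH2:5][CH2:8]O1`

C8-C2 has to form and C8-C5 has to break in the step `C[C:2]1=[C:7](N)[NH:9][CH2:5][CH2:8]O1>>C[C@:2]1(/[C:7](N)=[NH+:9]\[CH2-:5])O[CH2:8]1`. A carbon-carbon bond forms, a carbon-carbon bond breaks, a carbon-nitrogen single bond becomes a double bond and a carbon-carbon double bond becomes a single bond: this step and the other members of its class, steps that start from one molecule, taken from a public data set and computed anew, share this pattern of bonds. Of a structure only the changing bonds, and which of them have an atom in common, decide on membership; 9 non-hydrogen atoms is the largest member's size.

The reactant is a six-membered ring holding one oxygen atom and one nitrogen atom. Round the ring, the oxygen is bonded to C2, C2 to C7 by a double bond, C7 to N9, N9 to C5, C5 to C8, and C8 back to the oxygen. C2 bears a methyl group, C7 an amino group and N9 a hydrogen, while C5 and C8 are methylene carbons. The new bond C8-C2 joins a methylene carbon to the alkene carbon that already holds the oxygen: C2, C8 and the oxygen close a three-membered ring, an epoxide. C8-C5 breaks and the six-membered ring opens. C7-C2 drops to a single bond. In the product, C2 is a stereocentre bearing the methyl group, the oxygen, C8 and C7. C7 carries the amino group and now a double bond to N9, N9 bears a hydrogen and a formal positive charge, and C5 is a methylene end on N9 with a formal negative charge.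

B3LYP-D3(BJ)/def2-SVP for energies, geometries and harmonic frequencies alike, an ideal gas at 298.15 K and 1 atm; in this class one molecule passes through the saddle point, and barriers count from the minimum at the reactant end of the path. Three terms lead from the electronic barrier to the free energy of activation: zero-point energy, thermal enthalpy, and minus the temperature times the entropy, each as a change. In free energy the barrier of this step reads 81.4 kcal/mol, in electronic energy 85.0 kcal/mol: they differ by the correction, -3.6 kcal/mol. -0.3 kcal/mol is the entropy term by itself: translation and nearly all rotation of the single molecule carry through to the saddle point unchanged. 36 steps counted for the class: a median correction of -2.3 kcal/mol, four in five between -3.8 kcal/mol and -0.8 kcal/mol; this step's correction lies inside that range. The rule to carry over: electronic barrier less 2.3 kcal/mol gives the barrier in free energy, within 1.5 kcal/mol for at least four in five counted steps. 85.0 kcal/mol less 2.3 kcal/mol leaves 82.7 kcal/mol; computed: 81.4 kcal/mol; the gap, 1.3 kcal/mol, lies inside the margin.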